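In `C1CC1[NH+:3](C1CC1)[BH3-:9].C[CH:8]=[O:1]>>C1CC1[N:3](C1CC1)[BH2:9].C[CH2:8][OH:1]`, the bonds to be made are H3-O1 and H9-C8, and the bonds to be broken are H3-N3 and B9-H9. As drawn, from left to right, this step is a transfer of two hydrogens from an amine borane to a carbonyl group. The amine borane is `[BH3-:9][NH+:3](C1CC1)C1CC1`. Its nitrogen, N3, carries two cyclopropyl groups, the hydrogen H3 and the boron B9, which makes four bonds in all, and it bears a formal positive charge. B9 is bonded to N3 and to three hydrogens, H9 among them, and it bears a formal negative charge. Each cyclopropyl group is a three-membered carbon ring attached to N3 through one ring carbon, and no bond of either ring changes. The carbonyl compound is acetaldehyde, `C[CH:8]=[O:1]`. Its carbon C8 carries a methyl group and one hydrogen and is double-bonded to O1, which has no other substituent. The four bonds named above connect two pairs of atoms across the two molecules: H3 passes between N3 and O1, and H9 passes between B9 and C8. C8-O1 drops to a single bond. B9-N3 is drawn as a single bond on both sides of the arrow. The products are `[BH2:9][N:3](C1CC1)C1CC1` and ethanol, `C[CH2:8][OH:1]`. In the first, N3 has three bonds, to its two cyclopropyl groups and to B9, B9 retains two hydrogens, and neither atom bears a formal charge. In ethanol, C8 bears the new hydrogen (the former H9) and O1 bears the new hydrogen (the former H3). Counted from the complex of the two partners: electronic energies, gas phase, geometries from B3LYP-D3(BJ)/def2-SVP throughout. The two molecules first bind to a complex that lies 14.7 kcal/mol below them at B3LYP-D3(BJ)/def2-SVP; the saddle point lies above that complex and 4.0 kcal/mol below the separated molecules: hence the barriers here count from the complex. Keep basis-set superposition in mind: with a double-zeta basis, partners that sit close use each other's basis functions, so the complex and the saddle point both come out a few kcal/mol too low relative to the separated molecules. The barrier of this step: 10.7 kcal/mol at B3LYP-D3(BJ)/def2-SVP; 14.8 kcal/mol at ωB97M-V/def2-TZVP; the move, +4.1 kcal/mol. The class's own record, 155 steps computed alike: a median move of +3.4 kcal/mol, eight of ten from +2.4 kcal/mol to +4.3 kcal/mol: this step lies inside that span. In eight of ten or more of these steps the class's median, added to the barrier at B3LYP-D3(BJ)/def2-SVP, gave the barrier at ωB97M-V/def2-TZVP to within 1.0 kcal/mol: on a next step of the class computed alike allow for that much. This step's own sum, 14.1 kcal/mol, misses its barrier at ωB97M-V/def2-TZVP by 0.7 kcal/mol: within the allowance; taken as it is, the barrier at B3LYP-D3(BJ)/def2-SVP misses that at ωB97M-V/def2-TZVP by 4.1 kcal/mol; this step is one of the 155 steps counted.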